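What sits on the reacting atoms? Look at the drawing: `C[C@@H]1C[C@H:5]2[CH:3]=[N:6][C@@H:4]1[N:7]=[N:9]2>>C[C@@H]1C[CH:5]=[CH:3][N:6]=[CH:4]1.[N:9]#[N:7]`. The step drawn here, read from left to right, is a retro-Diels-Alder loss of dinitrogen from the bicyclic adduct of an azine and an alkene. C4 and C5 are the bridgeheads of the reactant, each bearing one hydrogen, and three two-atom bridges join them: N7 and N9, doubly bonded to each other; C3 and N6, also doubly bonded; and a pair of saturated carbons. On the carbon bridge, C4 is bonded to the carbon bearing the methyl group, and C5 to the methylene carbon. Which bonds change? C5-N9 and N7-C4 break, and N9-N7 leaves as dinitrogen with a triple bond. The bicycle opens to a single six-membered ring, in which C5-C3 rises to a double bond, C4-N6 rises to a double bond and C3-N6 drops to a single bond.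

Counted from the reactant at its lowest located minimum: electronic energies, gas phase, geometries from B3LYP-D3(BJ)/def2-SVP throughout. This step's barrier is 7.7 kcal/mol at B3LYP-D3(BJ)/def2-SVP and 11.2 kcal/mol at ωB97M-V/def2-TZVP: it moves by +3.5 kcal/mol. Among the 376 steps of its class computed alike the median move is +3.3 kcal/mol; between +2.8 kcal/mol and +3.8 kcal/mol lie eight of ten: this step lies inside that span. Add the class's median to a barrier at B3LYP-D3(BJ)/def2-SVP: in eight of ten or more of these steps the sum lay within 0.5 kcal/mol of the barrier at ωB97M-V/def2-TZVP; on a next step of the class allow for as much. Left as it stands, this step's 7.7 kcal/mol at B3LYP-D3(BJ)/def2-SVP lies 3.5 kcal/mol from its barrier at ωB97M-V/def2-TZVP; the sum with the median, 11.0 kcal/mol, is 0.2 kcal/mol off, within the allowance. The 376 steps counted include this step.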